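Question: how high is the barrier of the step `C[N+:1](=[CH2:7])[C-:3](c1ccncc1)[CH:2]=[C:9](C)[CH3:8]>>C[N:1]([CH3:7])/[C:3](c1ccncc1)=[CH:2]\[C:9](C)=[CH2:8]`, and what does it give for a further step of its class?

The hydrogen H8 sits on C8, a methyl group on the alkene carbon C9, and C9 carries a second methyl group beside it. C2 bears one hydrogen and is double-bonded to C9. The receiving carbon C7 is a methylene group double-bonded to N1. N1 carries the formal positive charge and a methyl group. C3, bonded to N1 and C2, carries the formal negative charge and a pyridine ring, joined through the carbon opposite the ring nitrogen.

The step drawn here, read from left to right, is a [1,6] shift of hydrogen from a methyl group, cis to the dipole on the far carbon of the vinyl group, to the methylene end of a vinyl azomethine ylide, giving an N-methyl-1-aminodiene.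

H8-C8 breaks and H8-C7 forms. In the same step, N1-C7 drops to a single bond, C2-C3 rises to a double bond, C9-C2 drops to a single bond and C8-C9 rises to a double bond. The product `[CH2:8]=[C:9](C)/[CH:2]=[C:3](/c1ccncc1)[N:1](C)[CH3:7]` carries no formal charges: C7 is now a methyl group on N1, and C8 is a methylene end on C9.

Harmonic frequencies, geometries and energies all come from B3LYP-D3(BJ)/def2-SVP, gas phase; both barriers are heights above the reactant at its lowest located minimum; throughout this class one molecule passes through the saddle point. No vibration is ever at rest; what all of them keep at absolute zero is the zero-point energy, and its change enters the barrier. This step's correction, -2.2 kcal/mol, is the barrier with zero-point energy, 5.7 kcal/mol, less the electronic barrier, 7.9 kcal/mol. With 127 of the class's steps counted the median correction is -1.6 kcal/mol; four in five range from -2.1 kcal/mol to -1.2 kcal/mol; the step told here lies under that range. Take 1.6 kcal/mol off a further step's electronic barrier to estimate its barrier with zero-point energy; of the class's counted steps at least four in five lay within the margin, 0.5 kcal/mol. Tried on this step: 7.9 kcal/mol with 1.6 kcal/mol taken off comes to 6.3 kcal/mol; the calculation gives 5.7 kcal/mol: 0.6 kcal/mol off, outside the margin.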